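Which groups sit on or next to the reacting atoms as drawn in `C[N:2]=[CH2:3].N/[CH:9]=[CH:6]\[CH3:5]>>C[NH:2][CH2:3][CH:9](N)[CH:6]=[CH2:5]`? The imine `C[N:2]=[CH2:3]` has a methyl group on N2, and N2 is double-bonded to C3, a methylene end with two hydrogens and no substituent. The enamine `N/[CH:9]=[CH:6]\[CH3:5]` has an amino group and one hydrogen on C9, which is double-bonded to C6. C6 bears one hydrogen and the methyl carbon C5, and H5 is one of the three hydrogens of that methyl group. The amino group and C5 stand cis across the C9-C6 double bond.

A class means here the same pattern of bonds that form, break or change their order, between the same elements; its members are steps of two public data sets, computed anew.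

Which bonds change between these atoms? Two bonds form and one breaks. C3-C9 forms, joining the methylene end of the imine to the carbon that bears the amino group. C5-H5 breaks and N2-H5 forms, which carries H5 from the methyl carbon of the enamine to the nitrogen of the imine. Three other bonds change their order in the same step: C3-N2 drops to a single bond, C9-C6 drops to a single bond, and C5-C6 rises to a double bond.

What shape do the reacting atoms take on the way? At the saddle point N2, C3, C9, C6, C5 and H5 form a ring of six atoms.

What is new in the product `[CH2:5]=[CH:6][CH:9](N)[CH2:3][NH:2]C`? It is an open chain. N2 now bears the former H5, its methyl group and C3, as a secondary amine nitrogen. C9 bears the amino group, one hydrogen, C3 and C6. C6 and C5 make a terminal vinyl group, with two hydrogens on C5.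

Geometries from B3LYP-D3(BJ)/def2-SVP; on them electronic energies in the gas phase, barriers from the separated molecules. 33.3 kcal/mol at M06-2X/def2-TZVP, 35.6 kcal/mol at ωB97M-V/def2-TZVP: this step's barrier moves by +2.3 kcal/mol between the two. The 52 steps of its class computed alike show +1.4 kcal/mol in the median for that change, eight of ten between +0.3 kcal/mol and +2.1 kcal/mol: this step lies over the upper end of that span. A next step of this class computed alike: its barrier at M06-2X/def2-TZVP plus the class's median, give or take 1.1 kcal/mol, is what to expect at ωB97M-V/def2-TZVP: it held in eight of ten or more of these steps. This step's own sum, 34.7 kcal/mol, misses its barrier at ωB97M-V/def2-TZVP by 0.9 kcal/mol: within the allowance; that allowance is the span's longer side: a step can lie beyond the nearer end of the span and within the allowance; with nothing added the two barriers lie 2.3 kcal/mol apart; this step is one of the 52 steps counted.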